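I look at the drawing first: `CC(C)(c1ccccc1Cl)[S@H+:5][SiH2-:3]>>CC(C)(c1ccccc1Cl)[S:5][SiH3:3]`. S5 carries three things. One is the hydrogen H5. One is the silicon Si3, which bears two hydrogens of its own. The third is a tertiary carbon with two methyl groups and a benzene ring, and that ring has a chlorine on the carbon next to the point of attachment. S5 has a formal plus charge and Si3 a formal minus charge. On the right both formal charges are gone. As drawn, the Si3-H5 bond forms and the S5-H5 bond breaks.

As drawn, from left to right, this step is a shift of a hydrogen from sulfur to silicon in the Lewis adduct of a silylene with a single thiol molecule, the second half of the insertion into the S-H bond, computed in the gas phase.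

Now I set out what is open. How high is the saddle point? Does that height change with the kind of energy? Does it change with the level of theory? What does a continuum solvent do to it? I take these in turn.

I fix my reading first: unless the sentence names something else, read every energy as electronic energy at ωB97M-V/def2-TZVP on geometries from B3LYP-D3(BJ)/def2-SVP in the gas phase and every barrier as measured from the reactant at its lowest located minimum. The saddle point stands at a 21.1 kcal/mol barrier at ωB97M-V/def2-TZVP//B3LYP-D3(BJ)/def2-SVP in the gas phase, in electronic energy, above the reactant at its lowest located minimum. That is my starting number.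

Now the kind of energy. With zero-point energy added, I write down a 19.0 kcal/mol barrier at ωB97M-V/def2-TZVP//B3LYP-D3(BJ)/def2-SVP in the gas phase, in electronic energy with zero-point energy, above the reactant at its lowest located minimum. Enthalpy comes next, and the calculation has an 18.9 kcal/mol barrier at ωB97M-V/def2-TZVP//B3LYP-D3(BJ)/def2-SVP in the gas phase, in enthalpy, above the reactant at its lowest located minimum. Then I take free energy and note a 19.0 kcal/mol barrier at ωB97M-V/def2-TZVP//B3LYP-D3(BJ)/def2-SVP in the gas phase, in free energy (harmonic, 1 atm), above the reactant at its lowest located minimum. I switch the standard state and note a 19.0 kcal/mol barrier at ωB97M-V/def2-TZVP//B3LYP-D3(BJ)/def2-SVP in the gas phase, in free energy (harmonic, 1 M), above the reactant at its lowest located minimum.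

Treating low modes after Grimme places each vibration's entropy between that of a harmonic oscillator and that of a free rotor, the softer the vibration the closer to the rotor, while zero-point energy and enthalpy stay harmonic. With that treatment I get a 19.1 kcal/mol barrier at ωB97M-V/def2-TZVP//B3LYP-D3(BJ)/def2-SVP in the gas phase, in free energy (low modes after Grimme, 1 atm), above the reactant at its lowest located minimum. At the other standard state I get a 19.1 kcal/mol barrier at ωB97M-V/def2-TZVP//B3LYP-D3(BJ)/def2-SVP in the gas phase, in free energy (low modes after Grimme, 1 M), above the reactant at its lowest located minimum.

Now I hold the geometries and change the level. One set of structures, the saddle point and the minima on both sides as optimised at B3LYP-D3(BJ)/def2-SVP, gives a barrier in electronic energy above the reactant at its lowest located minimum in the gas phase of 18.4 kcal/mol at B3LYP-D3(BJ)/def2-SVP, 19.9 kcal/mol at B3LYP-D3(BJ)/6-31G(d), 19.2 kcal/mol at M06-2X/6-311+G(d,p), 19.9 kcal/mol at ωB97X-D/def2-TZVP and 21.1 kcal/mol at ωB97M-V/def2-TZVP. I compare each with the level of the geometries. To begin, going from B3LYP-D3(BJ)/def2-SVP to B3LYP-D3(BJ)/6-31G(d)//B3LYP-D3(BJ)/def2-SVP, in electronic energy in the gas phase, raises the barrier, counted from the reactant at its lowest located minimum, by 1.5 kcal/mol. Next, going from B3LYP-D3(BJ)/def2-SVP to M06-2X/6-311+G(d,p)//B3LYP-D3(BJ)/def2-SVP, in electronic energy in the gas phase, moves the barrier, counted from the reactant at its lowest located minimum, by 0.8 kcal/mol: the two values count as about the same. Then, going from B3LYP-D3(BJ)/def2-SVP to ωB97X-D/def2-TZVP//B3LYP-D3(BJ)/def2-SVP, in electronic energy in the gas phase, raises the barrier, counted from the reactant at its lowest located minimum, by 1.5 kcal/mol.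

Four continuum models remain. The barrier, counted from the reactant at its lowest located minimum, rises by 3.3 kcal/mol on the way from the gas phase into a conductor-like polarizable continuum model of acetonitrile, at B3LYP-D3(BJ)/def2-SVP, in electronic energy. I stay with that solvent and switch the model: the barrier, counted from the reactant at its lowest located minimum, rises by 3.1 kcal/mol on the way from the gas phase into the SMD (solvation model based on density) continuum model of acetonitrile, at B3LYP-D3(BJ)/def2-SVP, in electronic energy. I move to the other solvent. The barrier, counted from the reactant at its lowest located minimum, rises by 1.8 kcal/mol on the way from the gas phase into a conductor-like polarizable continuum model of toluene, at B3LYP-D3(BJ)/def2-SVP, in electronic energy. I switch the model once more: the barrier, counted from the reactant at its lowest located minimum, rises by 1.3 kcal/mol on the way from the gas phase into the SMD (solvation model based on density) continuum model of toluene, at B3LYP-D3(BJ)/def2-SVP, in electronic energy.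

Where does the step lead? The path shows a reaction energy of -43.3 kcal/mol at B3LYP-D3(BJ)/def2-SVP in the gas phase, in electronic energy, between the minima at the two ends of the path. It also has a reaction energy of -45.0 kcal/mol at ωB97M-V/def2-TZVP//B3LYP-D3(BJ)/def2-SVP in the gas phase, in electronic energy, between the minima at the two ends of the path.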